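Which lengths do the two new bonds have at the transition state of the step `c1c(OC)c(cc([C@H]2Oc3cc(O)c(cc3[C@@H]2C)C[CH:2]=[CH2:9])c1)OC.[N+:4](#[C:8]C1CCCCC1)[O-:1]>>c1cc([C@H]2Oc3cc(O)c(C[C@@H:2]4[O:1][N:4]=[C:8]([CH2:9]4)C4CCCCC4)cc3[C@@H]2C)cc(OC)c1OC`, and how high is its barrier?

The substrate `[C@H]1([C@@H](c2ccc(OC)c(c2)OC)Oc2c1cc(C[CH:2]=[CH2:9])c(O)c2)C` carries on its benzene ring a hydroxyl group and, next to it, a side chain in which one methylene group bears the double bond C9-C2. C9 is the terminal carbon of that double bond and C2 the internal one. The same molecule holds a five-membered ring with one oxygen, fused to the benzene ring and bearing a methyl group and a dimethoxyphenyl group. The cyclohexyl nitrile oxide `C1CCCCC1[C:8]#[N+:4][O-:1]` has its cyclohexyl ring on C8, the bond C8-N4 drawn triple, a positive charge on N4 and a negative charge on O1. In the product `c1(O)cc2c(cc1C[C@H:2]1[CH2:9][C:8](=[N:4][O:1]1)C1CCCCC1)[C@@H]([C@H](O2)c1cc(c(OC)cc1)OC)C`, C9 is bonded to C8 and C2 is bonded to O1. Two bonds form, C9-C8 and C2-O1. C9-C2 turns into a single bond, and C8-N4 drops to a double bond. The new ring of the product is five-membered and holds one oxygen and one nitrogen.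

The drawing shows a cycloaddition of a nitrile oxide to a terminal alkene.

The forecaster was given the structures, the bonds that change, the method and what was asked, but no number. The forecaster reasoned that C8 and the terminal C9 would meet with good orbital overlap, so C9-C8 should form ahead of C2-O1. The forecaster thought that O1 would approach the more substituted C2 and that this carbon-oxygen contact would be looser at the transition state. For the barrier, the forecaster reasoned that the strong exothermicity would ease the cost of bending the dipole. It reasoned that a large substrate with a hydroxyl group and aromatic rings would stabilise the bound pair of partners. It reasoned that the compact transition state should lose part of this contact, which would raise the barrier.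

The energies and coordinates are those of the neural network potential OrbMol v2. The potential was trained to match ωB97M-V with def2-TZVPD. Energies and geometries both carry a correction from a small network taught on related steps at the potential's target DFT level. Energies are gas-phase electronic energy, counted from the complex of the two partners. Wiberg bond orders and charges were taken from GFN2-xTB.

The carbon-carbon contact comes out as C9-C8 at 2.15 Å in the transition state. The guess of 2.25 Å for C9-C8 is 0.10 Å longer than the calculated value. Between the oxygen and the internal alkene carbon, the computation shows C2-O1 measuring 2.34 Å in the transition state. The guess of 2.45 Å for C2-O1 is 0.11 Å longer than the calculated value.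

How far have the bonds changed at the transition state? The two new contacts appear as C9-C8 with a bond order of 0.27 and C2-O1 with a bond order of 0.17. Inside the partners, the computed structure has C9-C2 with a bond order of 1.69, C8-N4 with a bond order of 2.13 and N4-O1 with a bond order of 1.31. The product has a C9-C8 length of 1.50 Å at the path's product end and C2-O1 at 1.45 Å at the product end.

Now the energies. Over the whole step, the computation finds a reaction energy that comes to -46.3 kcal/mol, between the two end minima. The remaining question is the height of the saddle point. The step has a barrier of 14.9 kcal/mol. The blind guess of 14.0 kcal/mol for the barrier lies 0.9 kcal/mol under the calculated value. The start is one located arrangement of the partners, in one conformer, which need not be the lowest. Not drawn is a hydrogen bond at all three points, from a hydroxyl hydrogen to O1.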